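`C[N:8]=[C:6]=Nc1ccc([N+](=O)[O-])cc1.[O:4]=[CH:9][OH:3]`

What happens at the reacting atoms of this step, and how does its barrier stand at two levels of calculation, beside the other steps of its class? The central carbon C6 of the carbodiimide carries no hydrogen and stands between two nitrogen atoms, joined to each by a double bond. One of these, N8, bears a methyl group; the other bears a phenyl ring with a nitro group para to that nitrogen. The second molecule is formic acid: C9 bears one hydrogen, the carbonyl oxygen O4 and the hydroxyl oxygen O3, and O3 bears H3. The reaction as drawn is `C[N:8]=[C:6]=Nc1ccc([N+](=O)[O-])cc1.[O:4]=[CH:9][OH:3]>>C[NH:8]/[C:6](=N/c1ccc([N+](=O)[O-])cc1)[O:4][CH:9]=[O:3]`. As drawn, from left to right, this step is an addition of a carboxylic acid to a carbodiimide over a ring of six, giving the O-acylisourea.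

Two bonds form and one breaks. O3-H3 breaks, and H3 ends up on the methyl-bearing nitrogen as N8-H3 forms. The former carbonyl oxygen O4 attaches to the carbodiimide carbon, and C6-O4 is the new bond between the two molecules. N8-C6 drops to a single bond. On the acid's side the two carbon-oxygen bonds trade places: O4-C9 drops to a single bond, and C9-O3 rises to a double bond. In the product, C6 bears O4 as a third neighbour, N8 is a methylamino nitrogen, and C9 with O3 is a formyl group on O4.

The geometries come from B3LYP-D3(BJ)/def2-SVP; the barriers, electronic energies in the gas phase, count from the separated molecules. 2.3 kcal/mol at B3LYP-D3(BJ)/def2-SVP, 9.1 kcal/mol at ωB97M-V/def2-TZVP: this step's barrier moves by +6.8 kcal/mol between the two. The class's own record, 53 steps computed alike: a median move of +6.5 kcal/mol, eight of ten from +5.8 kcal/mol to +7.2 kcal/mol: this step lies inside that span. Take what B3LYP-D3(BJ)/def2-SVP gives for the barrier of a next step computed alike, add the class's median, and the result estimates the ωB97M-V/def2-TZVP barrier within an allowance of 0.7 kcal/mol: for eight of ten or more of the counted steps the allowance was enough. With no median added, this step's two barriers, 2.3 kcal/mol and 9.1 kcal/mol, are 6.8 kcal/mol apart; after the median is added the sum, 8.8 kcal/mol, stands 0.3 kcal/mol away, within the allowance. This step is itself among the 53 steps counted.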